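A: Start with `C[C@H:3]([CH2:9][CH:8]=O)[CH2:4]N` as drawn. C3 carries a methyl group, the aminomethyl carbon C4 and the methylene C9. C9 is bonded to the aldehyde carbon C8. The nitrogen sits on C4, the oxygen on C8.

B: And the products?

A: Propene, `C[CH:3]=[CH2:9]`, and the amino aldehyde `N[CH2:4][CH:8]=O`. C3-C4 breaks. C9-C8 breaks as well. C4-C8 forms, and C3-C9 rises to a double bond. The reacting atoms C3, C4, C8 and C9 make a ring of four atoms at the transition state.

B: Neither heteroatom is among those four. What would one expect from the drawing alone?

A: The forecaster pictured an alkyl group shifting across the carbon chain through a four-centre arrangement. It reasoned that such a shift offers no easy orbital route, so the barrier should be very high. It thought that the carbonyl group and the amino group could give some help to developing radical centres, but it expected that help to fall short of a comfortable barrier.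

B: And the sequence of events?

A: The forecaster argued that the loss of the old bond at C4 should come ahead of the making of the new one, since C4 would have to swing toward the carbonyl carbon. It judged the bond balance to be near even, so the transition state should be central. With one saddle and no intermediate, it expected a single continuous motion, a path in one stage.

B: Then conventions, and after that the path.

A: For the energies, barriers are counted from the minimum at the reactant end of the path; unless something else is named they are given in electronic energy, in the gas phase, at B3LYP-D3(BJ)/def2-SVP. For the bonds, the bond orders are of Wiberg's kind, in the IAO basis.

B: Where do the four carbons stand near the reactant end of the stretch?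

A: Look at the C4 carbon between its two partners: at 4% of the stretch of the path in which the bonds change the electronic energy at B3LYP-D3(BJ)/def2-SVP in the gas phase is 36.5 kcal/mol above the minimum at the reactant end of the path, with C4-C8 at 2.37 Å (bond order 0.05), C3-C4 at 1.88 Å (0.87), C9-C8 at 1.49 Å (0.99).

B: Next I want the top. Where does it lie?

A: In the calculation the transition state lies at 51% of the stretch of the path in which the bonds change. On its position, the blind forecast that the transition state would be central holds: judged by how far the bond changes have come, the transition state is central.

B: How high is it?

A: The climb comes out as an 86.2 kcal/mol barrier in electronic energy above the minimum at the reactant end of the path at B3LYP-D3(BJ)/def2-SVP in the gas phase. A single-point check on the same geometry yields an 88.6 kcal/mol barrier in electronic energy above the minimum at the reactant end of the path at ωB97M-V/def2-TZVP//B3LYP-D3(BJ)/def2-SVP in the gas phase.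

B: Against the blind number?

A: The blind forecast of 65.0 kcal/mol for the barrier in electronic energy above the minimum at the reactant end of the path at B3LYP-D3(BJ)/def2-SVP in the gas phase came out 21.2 kcal/mol too low.

B: Now the product end. What is there to see around C8?

A: The aldehyde carbon has changed partners: at 99% of the stretch of the path in which the bonds change the electronic energy at B3LYP-D3(BJ)/def2-SVP in the gas phase is 40.9 kcal/mol above the minimum at the reactant end of the path, with C4-C8 at 1.52 Å (bond order 0.97), C3-C4 at 2.63 Å (0.01), C9-C8 at 2.25 Å (0.13).

B: Do the bonds change as one group or in sequence?

A: For the second breaking bond there is a clear statement: along the path C9-C8 lags behind C3-C4. The forming bond compares with it likewise, as along the path C4-C8 changes before C9-C8.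

B: And the two bonds at C4, which the forecast ranked?

A: Regarding that pair, the blind forecast that C3-C4 would change before C4-C8 along the path stays open: the calculation does not settle it.

B: Does the path show any pause between these events?

A: As to its shape, the forecast that the path would run in one stage holds: along the path the bonds change in one stage.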